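Which bonds change in this silyl cyclopentadiene, and what barrier does the calculation give for the step, with what allowance on a next one?

Start with the groups as drawn in `COc1cccc([C:2]2=[CH:5][C@H:6]([SiH3:7])[CH:3]=[CH:8]2)c1>>COc1cccc([C:2]2=[CH:8][C@@H:3]([SiH3:7])[CH:6]=[CH:5]2)c1`: a silyl group, Si7, and one hydrogen sit on C6, a hydrogen sits on each of its ring neighbours C5 and C3, and a methoxyphenyl group sits on C2, with the methoxy group meta to the carbon joined to C2.

The step drawn here, read from left to right, is a [1,5]-sigmatropic shift of a silyl group around a cyclopentadiene ring.

The reactant has one ring of five carbons, C2, C5, C6, C3 and C8 in that order, and C8 is joined back to C2. C6 is the single saturated carbon of that ring, and the other four carry the two drawn double bonds, C2-C5 and C3-C8. C8 bears one hydrogen, and C2 bears none. C2 is bonded to neither C6 nor C3, and its methoxyphenyl group takes no part in the bond changes as drawn.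

Si7 starts on C6 and ends on C3, the neighbouring ring carbon. Si7-C6 breaks and Si7-C3 forms, so one bond to silicon is lost and one is new. C2-C5 drops to a single bond and C3-C8 drops to a single bond. C6-C5 rises to a double bond and C8-C2 rises to a double bond.

The product has C3 as its saturated carbon, bearing the silyl group and one hydrogen, while C6 now bears only its hydrogen beside the new double bond to C5, and C2 keeps the methoxyphenyl group on its new double bond to C8. The stereocentre carries the opposite mark in the two drawings, and the groups stand at the same ring positions relative to each other: reactant and product are mirror images.

Electronic energies in the gas phase, barriers from the reactant at its lowest located minimum; both levels on geometries from B3LYP-D3(BJ)/def2-SVP. From B3LYP-D3(BJ)/def2-SVP to B3LYP-D3(BJ)/def2-TZVP this step's barrier goes from 14.4 kcal/mol to 14.3 kcal/mol: by -0.1 kcal/mol. That move has a median of -0.1 kcal/mol in its class (212 steps computed alike) and runs from -0.5 kcal/mol to +0.3 kcal/mol in eight of ten: this step lies inside that span. A small median move, -0.1 kcal/mol: on a next step of this class computed alike allow for 0.4 kcal/mol around the barrier at B3LYP-D3(BJ)/def2-SVP with the median added: so near the sum came to the barrier at B3LYP-D3(BJ)/def2-TZVP in eight of ten or more of these steps. Held against this step: the sum, 14.3 kcal/mol, lies 0.0 kcal/mol from the barrier at B3LYP-D3(BJ)/def2-TZVP, 14.3 kcal/mol: inside the allowance.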